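Put yourself in the forecaster's seat with nothing but the drawings. The forecaster thought at once of the two small rings that share an edge in the reactant. Here is the step, so that you can follow the labels: `C[C@:4]12N[C@H:6]1[O:9][CH2:3]2>>C[C:4](N[CH:6]=[O:9])=[CH2:3]`.

What can you read off for yourself? In the reactant `C[C@@:4]12[CH2:3][O:9][C@@H:6]1N2` a three-membered ring of C4, the nitrogen and C6 shares the bond C4-C6 with a four-membered ring of C4, C6, O9 and C3. C4 also carries the methyl group. Between reactant and product C4-C6 breaks and C3-O9 breaks. C4-C3 rises to a double bond, and C6-O9 rises to a double bond. The nitrogen keeps both of its carbon neighbours, so the product `C=C(C)NC=O` is one open molecule.

How did the forecast run from there? The forecaster reasoned that the shared bond would give way readily, and that the centres left at its two carbons would be stabilised by the neighbouring heteroatoms and the methyl group. It expected that bond to be well stretched at the transition state. The forecaster judged the ring's ether bond to be an ordinary one, and it expected that bond to be only slightly lengthened there. The forecaster argued that the opened product with its carbonyl group should lie well below the bicyclic reactant, so the transition state should look like the reactant. The forecaster concluded that the help from the heteroatoms should keep the barrier moderate, while the loss of a carbon-carbon bond should keep it from being small.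

The energies are electronic energies at B3LYP-D3/TZVP in the gas phase, each side as the set optimised it: the energies and the saddle point come from the RGD1 data set, which assigned the saddle point to this reaction with a trained classifier and reports no path followed from it at a DFT level. Ours are the bond orders (Wiberg, IAO basis) and the IAO charges, at B3LYP-D3(BJ)/def2-SVP on the set's geometries. The set lists the step the other way round, so the barrier at the set's level is counted from the set's energies of the saddle point and of the side told here as the reactant.

Where do the reacting atoms stand at the saddle point? They form a ring of four atoms, and the optimised structure has C4-C6 measuring 1.70 Å at the transition state. For this bond, the forecast of 2.15 Å for C4-C6 came out 0.45 Å too long. What of the ether bond? The same geometry shows C3-O9 measuring 2.01 Å. The forecast of 1.75 Å for C3-O9 came out 0.26 Å too short.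

How much bonding is left in each? On the bond orders, the bond order of C4-C6 at the transition state, 0.56, is larger than that of C3-O9, 0.45. The two bonds that gain order appear as C4-C3 with a bond order of 1.21 at the transition state and C6-O9 with a bond order of 1.30. Counted as shares, C4-C6 stands at 40% of its change in bond order, and C3-O9 stands at 55% of its change in bond order. As an overall figure, the two breaking bonds have made 47% of their change in bond order on average. On the look of the saddle point, the blind forecast that the transition state would be early does not hold: this is a central transition state.

Now the energies. The calculation gives a -56.1 kcal/mol reaction energy. For the way back you find a reverse barrier above the product that comes to 99.2 kcal/mol. How high is the forward climb? It comes out as a 43.1 kcal/mol barrier above the reactant. Against that value, the blind forecast of 30.0 kcal/mol for the barrier came out 13.1 kcal/mol too low.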